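Begin at the reactant end of the path, before any bond has started to change, and write the whole thing down once: `FC(F)(F)[c:4]1[n:9][n:3][n:6](-c2ccccc2Cl)[n:7]1>>FC(F)(F)[C:4]#[N+:7][N-:6]c1ccccc1Cl.[N:9]#[N:3]`. The step drawn here, read from left to right, is a loss of dinitrogen from a 2,5-disubstituted tetrazole to a nitrile imine.

Walk round the reactant with the labels. It is a single five-membered ring of one carbon and four nitrogens. Going round from the carbon, the ring reads C4, N9, N3, N6, N7, and N7 closes back onto C4. Two ring atoms carry a group. C4 bears the trifluoromethyl group. N6 bears a phenyl ring with a chlorine in the ortho position, on the carbon next to the one attached to N6. N9, N3 and N7 carry nothing beyond their ring bonds. Note the layout: N7 is the one atom sitting directly between the two substituted atoms, and on the other side of the ring the pair N9 and N3 lies between them. C4 therefore has N7, N9 and the trifluoromethyl carbon as neighbours; N6 has N3, N7 and the aryl carbon.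

Now the bonds. Two bonds break, C4-N9 and N6-N3, both of them ring bonds. These are exactly the two links that tie the pair N3 and N9 to the rest of the ring, so cutting both opens the ring and gives two pieces: one molecule goes in, two come out. One piece is N3 and N9 alone, dinitrogen, `[N:9]#[N:3]`, with N3-N9 drawn as a triple bond. The other piece is the open chain C4, N7, N6, the nitrile imine `FC(F)(F)[C:4]#[N+:7][N-:6]c1ccccc1Cl`. In that chain C4-N7 is drawn as a triple bond, N7 has a formal positive charge and N6 a formal negative charge. The trifluoromethyl group stays on C4 and the chlorophenyl ring stays on N6; no bond to either group changes in this step. No new pair of atoms becomes bonded either: C4 and N7 were already neighbours in the ring, and so were N3 and N9.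

So the question for the path: how far have C4-N9 and N6-N3 got at the saddle point, and where does that put this step among its like?

How far a bond has come means the share that it has made of its change in Wiberg bond order between the path's two ends; energies are electronic, at B3LYP-D3(BJ)/def2-SVP, in the gas phase, counted from the minimum at the reactant end of the path. 36.8 kcal/mol up to the saddle point, +16.7 kcal/mol from end to end of the path. The saddle point in numbers: C4-N9 1.76 Å (bond order 0.53) and N6-N3 2.31 Å (bond order 0.24). At the saddle point the two breaking bonds have come 71% of their way on the mean; its class, 74 steps computed alike, has a median of 68%, with eight of ten from 67% to 71%: this step lies at the upper edge of that span, within a point of its end. Cut in two at their median reaction energy, +20.4 kcal/mol, these steps stand so: the less uphill half has its saddle points at a median of 68%, the other half at 69%: within a point of each other: in this class the two halves do not part; this step is of the less uphill half. Three classes, computed alike and ordered by their median reaction energies, each with that median and, behind it, the median of how far the bonds have come at its saddle points: 45 steps of the kind an addition of a singlet carbene to an alkyne (a cyclopropene forms): -66.8 kcal/mol, 26%; 97 steps of the kind a transfer of two hydrogens from an amine borane to a carbonyl group: -15.3 kcal/mol, 38%; this step's own class, 74 steps: +20.4 kcal/mol, 68%. In this step's class the bonds have come within 3 points of the class's median in eight of ten or more of the steps: so much to allow for on a next step of the class.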